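The forecaster thought at once of a ring closure of an open four-atom chain. The chain in `C[C:9](/[N:2]=[C:1](\C)N)=[CH:7]/N` runs from C7 through C9 and N2 to C1. C7 carries an amino group and a hydrogen. C1 carries a methyl group and an amino group. In the product `C[C:9]1=[N:2][C:1](C)(N)[CH:7]1N` the two end carbons are joined, so a ring of four atoms closes. C1-C7 is the new bond. C9-C7 drops to a single bond, C9-N2 rises to a double bond, and C1-N2 drops to a single bond.

The forecaster reasoned that both ends of the chain would have to twist their groups out of the way while they approach each other. It reasoned that the open chain is well stabilized by the lone pairs of its amino groups, and that this stabilization would be given up for one sigma bond in a small ring. The forecaster expected some help from polarization of the chain, with negative charge on C7 and positive charge on C1. It thought that this would give the closure something of a nucleophile meeting an electrophile. Even so, the forecaster argued that bending the chain and pyramidalizing both end carbons would cost energy before the new bond pays anything back. From this it expected a high barrier. The forecaster judged the ring to be less stable than the open chain, and it concluded that the transition state should look like the ring. The end carbons were expected to stand at the usual distance for closures of this kind.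

Now to what the calculation gives for the geometry. The reacting atoms form a ring of four atoms at the saddle point, and the path has a single stage. The calculation gives a single imaginary frequency of 502i cm-1 there. The calculation puts C1-C7 at 2.16 Å at the transition state, against C1-C7 at 1.59 Å at the product end of the path.

How far have the bonds moved at that point? A word on the terms: bond orders are Wiberg bond orders in the IAO basis and charges are IAO charges, at B3LYP-D3(BJ)/def2-SVP. The calculation finds a bond order of 0.43 for C1-C7 at the transition state, and C1-C7 has covered 45% of the way to its product bond order. Around the ring it finds a bond order of 1.25 for C9-C7, a bond order of 1.53 for C9-N2 and a bond order of 1.20 for C1-N2.

What of the charges on the two end carbons? For the open chain the calculation gives -0.10 e on C7 at the reactant end of the path and 0.26 e on C1. At the saddle point it gives -0.15 e on C7 at the transition state and 0.26 e on C1.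

With the geometry in hand, the question is what the closure costs. For the energies, the level is ωB97M-V/def2-TZVP//B3LYP-D3(BJ)/def2-SVP in the gas phase and the energies are given in electronic energy, unless something else is named; a barrier is counted from the minimum at the reactant end of the path. The calculation gives a barrier of 46.4 kcal/mol in electronic energy above the minimum at the reactant end of the path at ωB97M-V/def2-TZVP//B3LYP-D3(BJ)/def2-SVP in the gas phase. As a check across methods, on this one geometry the barrier in electronic energy above the minimum at the reactant end of the path in the gas phase comes to 47.2 kcal/mol at B3LYP-D3(BJ)/def2-SVP, 48.4 kcal/mol at M06-2X/def2-TZVP and 46.4 kcal/mol at ωB97M-V/def2-TZVP. For the ring set against the open chain, the calculation gives a reaction energy of 11.2 kcal/mol in electronic energy between the minima at the two ends of the path at ωB97M-V/def2-TZVP//B3LYP-D3(BJ)/def2-SVP in the gas phase.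

That leaves the three items one by one. On the distance between the end carbons: the blind forecast of 2.12 Å for C1-C7 at the transition state came out 0.04 Å too short, which counts as a hit. On the position of the saddle point along the path: the blind forecast that the transition state would be late does not hold: the transition state is central. On the height of the barrier: the blind forecast of 36.0 kcal/mol for the barrier in electronic energy above the minimum at the reactant end of the path at ωB97M-V/def2-TZVP//B3LYP-D3(BJ)/def2-SVP in the gas phase came out 10.4 kcal/mol too low.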